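Let us put the step on the board: `C[S:6]C.[CH3:7][Br:2]>>C[S+:6](C)[CH3:7].[Br-:2]`. The forecaster's first thought on seeing these structures was a backside attack: S6 should reach C7 from the side opposite Br2. The step drawn here, read from left to right, is a bimolecular alkylation of a sulfide by an alkyl halide to a sulfonium salt. Partner A is `C[S:6]C`, which bears S6, and partner B is `[CH3:7][Br:2]`, which bears Br2 and C7. We can read the rest off the drawing. S6 carries two methyl groups, and C7 carries three hydrogens and Br2. The left side is neutral, and the right side holds a cation and a bromide anion. S6-C7 forms and C7-Br2 breaks.

Now we follow the forecaster's line of thought. The forecaster reasoned that neutral partners turning into ions would give partial charges at the saddle point. The polar medium was thought to stabilise those charges, and that should keep the barrier tolerable. The forecaster judged C7 to be the easiest possible site for attack from behind. Bromine was expected to be a good leaving group. From these points the forecaster inferred one figure for the barrier.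

We go on to the lengths. The forecaster expected C7-Br2 to be stretched beyond its normal length at the saddle point. It reasoned that S6-C7 would still be long there, compared with the same bond in the product. The forecaster judged the sulfur and the bromine to be soft. Bond making and bond breaking should then run in close step, and neither partner should drag the transition state toward its own end. The forecaster assumed a step close to thermoneutral in this medium, and it concluded that the transition state would be central.

Now we turn to the calculation, beginning with the path as a whole. The path has a single stage. The optimised saddle point has an angle S6-C7-Br2 of 178° at the transition state. For the bond to sulfur, the structure shows S6-C7 measuring 2.45 Å at the transition state. The forecast of 2.35 Å for S6-C7 was 0.10 Å too short, which counts as a hit. The end of the path has S6-C7 measuring 1.81 Å at the product end of the path. The bond to bromine opens with C7-Br2 measuring 1.97 Å at the reactant end of the path, and the saddle point has C7-Br2 measuring 2.44 Å at the transition state. The forecast of 2.45 Å for C7-Br2 was 0.01 Å too long, which counts as a hit.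

Next we look at the bonding itself. Charges are IAO charges and bond orders are Wiberg bond orders in the IAO basis, at B3LYP-D3(BJ)/ma-def2-SVP (with p functions on hydrogen). The saddle point carries a bond order of 0.40 for S6-C7 at the transition state and a bond order of 0.51 for C7-Br2. How far have the two bonds come? S6-C7 has made 40% of its change in bond order, and C7-Br2 has made 49% of its change in bond order. The two forming and breaking bonds have made 45% of their change in bond order on average, with a synchronicity of 0.91 at the transition state. The blind forecast that the transition state would be central holds: this is a central transition state.

The charges come next, each atom at both points of the path. We write 0.04 e on S6 at the reactant end of the path beside 0.29 e on S6 at the transition state. Next to them go -0.40 e on C7 at the reactant end of the path and -0.32 e on C7 at the transition state. The leaving atom shows -0.12 e on Br2 at the reactant end of the path and -0.59 e on Br2 at the transition state.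

That leaves the frontier orbitals and the cost of the climb. The gap from the HOMO of partner B to the LUMO of partner A at B3LYP-D3(BJ)/ma-def2-SVP (with p functions on hydrogen), 8.2 eV, is larger than the gap from the HOMO of partner A to the LUMO of partner B at B3LYP-D3(BJ)/ma-def2-SVP (with p functions on hydrogen), 5.7 eV. Energies enter the board from here on. What follows is electronic energy with zero-point energy at ωB97M-V/def2-TZVP on geometries from B3LYP-D3(BJ)/ma-def2-SVP (with p functions on hydrogen) in a conductor-like polarizable continuum model of acetonitrile wherever nothing else is named, with each barrier counted from the separated molecules; the geometries were optimised in that medium too. We take the saddle point apart into its two partners. The 0.2 kcal/mol of electronic energy to distort partner A, the 20.4 kcal/mol of electronic energy to distort partner B and the electronic interaction energy of -10.4 kcal/mol between them add up to the barrier of 10.2 kcal/mol in electronic energy above the separated molecules at B3LYP-D3(BJ)/ma-def2-SVP (with p functions on hydrogen) in a conductor-like polarizable continuum model of acetonitrile. The surroundings enter next. Going from the gas phase to a conductor-like polarizable continuum model of acetonitrile at B3LYP-D3(BJ)/ma-def2-SVP (with p functions on hydrogen), both on the geometries optimised in a conductor-like polarizable continuum model of acetonitrile, in electronic energy, lowers the barrier, counted from the separated molecules, by 9.5 kcal/mol. Finally we try the barrier with several functionals. Keeping the structures of the saddle point and of the minima on both sides as B3LYP-D3(BJ)/ma-def2-SVP (with p functions on hydrogen) gave them, the barrier in electronic energy with zero-point energy above the separated molecules in a conductor-like polarizable continuum model of acetonitrile is 10.8 kcal/mol at B3LYP-D3(BJ)/ma-def2-SVP (with p functions on hydrogen), 10.4 kcal/mol at B3LYP-D3(BJ)/def2-TZVP, 12.8 kcal/mol at PBE0-D3(BJ)/def2-TZVP, 17.0 kcal/mol at ωB97X-D/def2-TZVP and 16.6 kcal/mol at ωB97M-V/def2-TZVP. The blind forecast of 21.0 kcal/mol for the barrier in electronic energy with zero-point energy above the separated molecules at ωB97M-V/def2-TZVP//B3LYP-D3(BJ)/ma-def2-SVP (with p functions on hydrogen) in a conductor-like polarizable continuum model of acetonitrile was 4.4 kcal/mol too high.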